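Which bonds change in the step `C[B:7](C)[CH2:5]/[CH:9]=[CH:4]/c1ccc(F)cc1>>C[B:7](C)[C@H:4](c1ccc(F)cc1)[CH:9]=[CH2:5]`, and what sits at its reacting atoms?

On the left side, in `C[B:7](C)[CH2:5]/[CH:9]=[CH:4]/c1ccc(F)cc1`, B7 carries two methyl groups and is bonded to C5, a methylene carbon. C5 is joined by a single bond to C9, which bears one hydrogen, and C9 is joined by a double bond to C4. C4 bears one hydrogen and a phenyl ring with fluorine in the para position. The double bond is drawn with C5 and the ring on opposite sides. This molecule is a dimethylborane with an aryl-substituted allyl chain on boron.

The step drawn here, read from left to right, is a 1,3-borotropic shift of an allylboron compound.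

In the product `C[B:7](C)[C@H:4](c1ccc(F)cc1)[CH:9]=[CH2:5]`, an isomer of the reactant, B7 is bonded to C4. C4 is drawn as a stereocentre and carries four different groups: B7, one hydrogen, the fluorophenyl ring and C9. B7-C4 is the new bond and B7-C5 is lost: boron passes from C5 to C4. C9-C4 drops to a single bond and C5-C9 rises to a double bond. C5 ends as the terminal methylene of a vinyl group on C4.

Reaction energies are differences between the reactant and the product, each at its lowest located minimum; electronic energies in the gas phase are used throughout; one set of geometries, optimised at B3LYP-D3(BJ)/def2-SVP, serves both levels. This step's reaction energy reads 8.3 kcal/mol at B3LYP/def2-SVP and 6.0 kcal/mol at B3LYP-D3(BJ)/def2-SVP; that is a shift of -2.3 kcal/mol. Over 211 counted steps of this class, the median shift is -1.9 kcal/mol and eight of ten fall between -2.9 kcal/mol and -0.8 kcal/mol; this step, one of those counted, lies inside that span. On a further step of the class, take 1.9 kcal/mol off its reaction energy at B3LYP/def2-SVP to estimate the one at B3LYP-D3(BJ)/def2-SVP, allowing 1.1 kcal/mol, that span's farthest reach from its median; such a margin covers the move from one level to the other and says nothing of the error left at the second. For this step the rule yields 8.3 kcal/mol less 1.9 kcal/mol, that is 6.4 kcal/mol; at B3LYP-D3(BJ)/def2-SVP the calculation gives 6.0 kcal/mol; the difference, 0.4 kcal/mol, is inside the margin.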